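`FC(F)(F)OC[C:1](COC(F)(F)F)=[O+:8][O-:4].[OH2:7]`

Two identical arms sit on the reacting carbon C1 in `FC(F)(F)OC[C:1](COC(F)(F)F)=[O+:8][O-:4].[OH2:7]>>FC(F)(F)OC[C:1](COC(F)(F)F)([O:8][OH:4])[OH:7]`, each a methylene group bearing a trifluoromethoxy group, with three fluorine atoms on the terminal carbon of each arm. The step drawn here, read from left to right, is an addition of the O-H bond of a single water or alcohol molecule across a carbonyl oxide, computed in the gas phase. The left side has two molecules. One is the carbonyl oxide, drawn with a double bond from C1 to O8. O8, the central oxygen of the chain that runs from C1 to O4, carries a formal positive charge, and the terminal oxygen O4 carries a formal negative charge. The other molecule is water, whose oxygen is O7 and whose reacting hydrogen is H7. The right side has one molecule, which holds every atom of both reactants and is drawn with no formal charges. In it C1 bears a hydroxyl group through O7 and a hydroperoxy group through O8, with H7 as the hydrogen on O4. Two bonds are new on the product side: C1-O7 forms between the water oxygen and the carbonyl carbon, and O4-H7 forms at the terminal oxygen. One bond is gone: O7-H7 breaks. C1-O8 drops to a single bond. C1 has three bonded neighbours in the carbonyl oxide and four in the product. The two new bonds to the chain stand at its two ends, C1 and O4. With its two identical arms, C1 is no stereocentre in the product. Geometries, harmonic frequencies and energies are all computed at B3LYP-D3(BJ)/def2-SVP in the gas phase; the class is one in which two molecules become one; each reaction energy is the difference between the separate, relaxed molecules of the two sides: what the product side has, less what the reactant side has; 298.15 K, every species an ideal gas at 1 atm. For this step the calculation gives a reaction energy of -50.3 kcal/mol in electronic energy and of -36.2 kcal/mol in free energy: its correction is +14.1 kcal/mol. The entropy term alone comes to +10.7 kcal/mol: the product is one molecule where two moved and turned freely, and that motion is now vibration; beside the entropy term stands +3.4 kcal/mol of zero-point energy and thermal enthalpy. Taking every class together, over 22,021 computed steps in which two molecules become one, none larger than 28 non-hydrogen atoms, the middle one of the corrections is +18.1 kcal/mol; four in five stay between +16.1 kcal/mol and +19.7 kcal/mol; for a similar step of a class not counted here: add 18.1 kcal/mol to its electronic reaction energy; margin 2.0 kcal/mol. That count is mostly of cycloadditions, though, and a whole class of any kind can lie outside its margin, often at about 15 kcal/mol. Set apart as this class, 95 counted steps show a median correction of +15.4 kcal/mol, with +13.6 kcal/mol to +16.6 kcal/mol for four in five; this step lies inside that range. The finer rule puts the reaction energy in free energy of a further step of the class at its electronic reaction energy plus 15.4 kcal/mol, margin 1.8 kcal/mol (how far that range reaches from its median); it is the correction's spread that the margin measures: how accurate the reaction energy is at this level is another matter. The coarser rule, worked on this step, gives -32.2 kcal/mol where the calculation has -36.2 kcal/mol: 4.0 kcal/mol apart, outside the coarser rule's margin of 2.0 kcal/mol. By the class's rule the estimate is -50.3 kcal/mol plus 15.4 kcal/mol, or -34.9 kcal/mol: a gap of 1.3 kcal/mol to the computed -36.2 kcal/mol, inside that rule's margin of 1.8 kcal/mol; the nearer estimate is the class's.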